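Groups at the reacting atoms, as drawn in `C[C@H:7](c1ncco1)[OH:1].C1CC[C:6](=[O:4])C1>>C[C:7](c1ncco1)=[O:1].C1CC[CH:6]([OH:4])C1`: C7 carries a methyl group, H7, the hydroxyl oxygen O1 with its H1, and an oxazole ring, bound through the ring carbon that lies between the ring nitrogen and the ring oxygen. The step drawn here, read from left to right, is an uncatalysed transfer of two hydrogens from an alcohol to a carbonyl group. Note to self: C7 is the stereocentre of the alcohol. The partner is cyclopentanone, with the carbonyl carbon C6 sitting between two ring methylene groups in the five-membered ring and bearing O4. Track each hydrogen on its own. H7 passes from C7 to C6: H7-C7 breaks and H7-C6 forms. H1 passes from O1 to O4: O1-H1 breaks and H1-O4 forms. C7-O1 rises to a double bond, and C6-O4 drops to a single bond. On the product side, C7 is a ketone carbon holding the methyl group and the oxazole ring, with its stereocentre gone. C6 ends up in cyclopentanol, carrying the former H7 and the hydroxyl oxygen O4 with the former H1. Nothing was optimised in a solvent model: the gas-phase geometries are kept, and the energy in such a model is computed on them as they are; barriers are told in electronic energy, at B3LYP-D3(BJ)/def2-SVP; as its zero a barrier has the separated molecules. For this step the calculation gives a barrier of 21.6 kcal/mol in the gas phase and of 23.0 kcal/mol in a conductor-like polarizable continuum model of acetonitrile: a change of +1.4 kcal/mol. With 249 steps of this class counted, a median shift of +2.4 kcal/mol is found, and a span of +1.7 kcal/mol to +3.0 kcal/mol for eight of ten; this step belongs to those counted and lies below that span. Should a further step of the class come up, the class's rule gives that step's barrier in the conductor-like model of acetonitrile as the one in the gas phase plus 2.4 kcal/mol; the margin on that is 0.7 kcal/mol, the farthest that the span runs from its median; the margin speaks of the shift alone and leaves open whether the continuum model is right. For the step at hand, 21.6 kcal/mol plus 2.4 kcal/mol gives 24.0 kcal/mol; the calculation in the conductor-like model of acetonitrile gives 23.0 kcal/mol, and that leaves 1.0 kcal/mol, outside the margin; had nothing been added, 1.4 kcal/mol would lie between the two. This step's gas-phase barrier is better taken from ωB97M-V/def2-TZVP, which on the same geometries gives 31.6 kcal/mol.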